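`COc1ccccc1[C@H:8](C)[c:4]1[n:7][o:9][c:1](=O)[o:5]1`

How high is the barrier for this ring to lose carbon dioxide, when one saddle point can be quoted as several different numbers?

Start with what the drawing shows. The reactant holds a five-membered ring. C4 belongs to that ring and carries C8 as its side chain. C8 bears a hydrogen, a methyl group and an ortho-methoxyphenyl ring. N7 and O5 stand next to C4, O9 is joined to N7, and C1 sits between O9 and O5 and carries a carbonyl oxygen.

The step as drawn is `COc1ccccc1[C@H:8](C)[c:4]1[n:7][o:9][c:1](=O)[o:5]1>>COc1ccccc1[C@H:8](C)[N:7]=[C:4]=[O:5].O=[C:1]=[O:9]`. The step drawn here, read from left to right, is a loss of carbon dioxide from a dioxazolone to an isocyanate (the Lossen type). C8-N7 forms, while C8-C4, N7-O9 and C1-O5 break.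

The forecaster reasoned that the weak nitrogen-oxygen bond would be the trigger. The forecaster expected a barrier typical of thermal dioxazolone decomposition, pulled slightly down by a good migrating group at C8. The forecaster also expected a strongly downhill reaction, since carbon dioxide would leave and two stable cumulated double bonds would form.

Now for the energies: the level is ωB97M-V/def2-TZVP//B3LYP-D3(BJ)/def2-SVP in the gas phase and the energies are given in electronic energy, unless something else is named; a barrier is counted from the reactant at its lowest located minimum. The calculation gives a barrier of 42.3 kcal/mol in electronic energy above the reactant at its lowest located minimum at ωB97M-V/def2-TZVP//B3LYP-D3(BJ)/def2-SVP in the gas phase. Concerning the climb, the blind forecast of 31.0 kcal/mol for the barrier in electronic energy above the reactant at its lowest located minimum at ωB97M-V/def2-TZVP//B3LYP-D3(BJ)/def2-SVP in the gas phase lies 11.3 kcal/mol under the calculated value.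

Next, go through the kinds of energy. Adding zero-point energy gives a barrier of 39.2 kcal/mol in electronic energy with zero-point energy above the reactant at its lowest located minimum at ωB97M-V/def2-TZVP//B3LYP-D3(BJ)/def2-SVP in the gas phase. Enthalpy comes to a barrier of 39.9 kcal/mol in enthalpy above the reactant at its lowest located minimum at ωB97M-V/def2-TZVP//B3LYP-D3(BJ)/def2-SVP in the gas phase. The harmonic free energy comes to a barrier of 37.8 kcal/mol in free energy (harmonic, 1 M) above the reactant at its lowest located minimum at ωB97M-V/def2-TZVP//B3LYP-D3(BJ)/def2-SVP in the gas phase.

The treatment of low modes after Grimme gives each vibration an entropy between that of a harmonic oscillator and that of a free rotor, closer to the rotor the softer the vibration, and it leaves zero-point energy and enthalpy harmonic. With that treatment the saddle point stands at a barrier of 38.2 kcal/mol in free energy (low modes after Grimme, 1 M) above the reactant at its lowest located minimum at ωB97M-V/def2-TZVP//B3LYP-D3(BJ)/def2-SVP in the gas phase.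

Then the method can change while the structures stay. Keeping the structures of the saddle point and of the minima on both sides as B3LYP-D3(BJ)/def2-SVP gave them, the barrier in electronic energy above the reactant at its lowest located minimum in the gas phase is 37.3 kcal/mol at B3LYP-D3(BJ)/def2-SVP, 36.5 kcal/mol at B3LYP-D3(BJ)/6-31G(d), 45.8 kcal/mol at M06-2X/def2-TZVP, 40.0 kcal/mol at ωB97X-D/6-311+G(d,p) and 42.3 kcal/mol at ωB97M-V/def2-TZVP.

The medium comes last. Going from the gas phase to the SMD (solvation model based on density) continuum model of acetonitrile at B3LYP-D3(BJ)/def2-SVP, in electronic energy, raises the barrier, counted from the reactant at its lowest located minimum, by 1.6 kcal/mol. For the other solvent, going from the gas phase to the SMD (solvation model based on density) continuum model of toluene at B3LYP-D3(BJ)/def2-SVP, in electronic energy, moves the barrier, counted from the reactant at its lowest located minimum, by 0.9 kcal/mol, which counts as about the same.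

Finally, see where the step leads. The path ends at a reaction energy of -42.0 kcal/mol in electronic energy between the minima at the two ends of the path at ωB97M-V/def2-TZVP//B3LYP-D3(BJ)/def2-SVP in the gas phase. Next stands a reaction energy of -36.8 kcal/mol in electronic energy between the separate, relaxed molecules of the two sides at ωB97M-V/def2-TZVP//B3LYP-D3(BJ)/def2-SVP in the gas phase. The blind forecast of -52.0 kcal/mol for the reaction energy in electronic energy between the separate, relaxed molecules of the two sides at ωB97M-V/def2-TZVP//B3LYP-D3(BJ)/def2-SVP in the gas phase lies 15.2 kcal/mol under the calculated value.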